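Four bonds have to change in `CN(C)C(=O)[C@H:6]1[CH2:8][O:7][C:5]1=O>>CN(C)C(=O)[CH:6]=[CH2:8].O=[C:5]=[O:7]`: C6-C5, C8-O7, C6-C8 and O7-C5. The step drawn here, read from left to right, is a loss of carbon dioxide from a beta-lactone ([2+2] cycloreversion to an alkene). The reactant `CN(C)C(=O)[C@H:6]1[CH2:8][O:7][C:5]1=O` holds one ring of four atoms, and the path around it runs from C5 to C6, on to C8, on to O7 and back to C5. C5 is the carbonyl carbon of the lactone: it bears an exocyclic oxygen through a double bond, and its two single bonds run to C6 and to the ring oxygen O7. C6 is the one stereocentre as drawn; besides its ring bonds to C5 and C8 it carries one hydrogen and the dimethylamide group, attached through the carbonyl carbon of that group. C8 is a methylene carbon, bonded to C6 and O7. O7 bears nothing beyond its two ring bonds. The carbonyl group and the two methyl groups of the dimethylamide group are drawn alike on both sides of the arrow. C6-C5 breaks and C8-O7 breaks; these two bonds stand opposite each other in the ring, so the ring opens on two sides and two molecules separate. Each ring atom thus loses one ring bond and keeps the other. C6-C8 rises to a double bond, and O7-C5 rises to a double bond. The new molecules are the alkene `[CH2:8]=[CH:6]C(=O)N(C)C`, in which C6 bears the dimethylamide group and one hydrogen and C8 is a terminal methylene carbon, and carbon dioxide `O=[C:5]=[O:7]`, in which C5 holds two oxygens, O7 among them, by double bonds. Both barriers are electronic energies in the gas phase, counted from the reactant at its lowest located minimum, on geometries from B3LYP-D3(BJ)/def2-SVP. This step's barrier reads 38.1 kcal/mol at B3LYP/def2-SVP and 37.5 kcal/mol at B3LYP-D3(BJ)/def2-SVP, a move by -0.6 kcal/mol. In its class, 166 steps computed alike, the same change comes to -0.8 kcal/mol in the median and to between -1.3 kcal/mol and -0.5 kcal/mol in eight of ten: this step lies inside that span. For a next step of this class computed alike: add the class's median to the barrier at B3LYP/def2-SVP and allow for 0.5 kcal/mol: so near the sum came to the barrier at B3LYP-D3(BJ)/def2-SVP in eight of ten or more of these steps. For this step the sum is 37.3 kcal/mol and the barrier at B3LYP-D3(BJ)/def2-SVP 37.5 kcal/mol: 0.2 kcal/mol apart, within the allowance.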